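Problem: for `[H]/[N:2]=[CH:4]/[CH2:9]C.O=[CH2:5]>>C[CH2:9][CH2:4][NH:2][CH:5]=O`, how high is the barrier and what is the reaction energy? The convention wanted is this: unless something else is named, an energy here is an electronic energy at B3LYP-D3/TZVP in the gas phase, and a barrier is counted from the separate reactants, each as the data set optimised it on its own. The saddle point and the energies, at B3LYP-D3/TZVP, come from the RGD1 data set, which assigned the saddle point to this reaction with a trained classifier and reports no path followed from it at a DFT level; ours, on the data set's geometries, are the bond orders and charges, at B3LYP-D3(BJ)/def2-SVP.

Solution. Read the structures as drawn. The imine `[H]/[N:2]=[CH:4]/[CH2:9]C` has a nitrogen-carbon double bond between N2 and C4, and C4 is bonded to the methylene carbon C9, which bears H9. The aldehyde `[CH2:5]=O` has the carbonyl carbon C5, which bears H5. The product `C[CH2:9][CH2:4][NH:2][CH:5]=O` is one molecule, in which N2 is bonded to the formyl carbon C5, C4 bears the former H9, and C9 bears the former H5.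

Setting the two sides next to each other gives the list of changes. Three bonds form: N2-C5, C4-H9 and C9-H5. Two bonds break: C5-H5 and C9-H9. The bond C4-N2 drops to a single bond. One hydrogen changes place between two neighbouring carbons, and the other changes place between the aldehyde carbon and C9. The reacting atoms N2, C4, C9, H9, C5 and H5 form a ring of six atoms at the transition state.

What has to be decided next is how far each of these bonds has come at the saddle point. On the meaning of the quantities used: the bond orders are of Wiberg's kind, in the IAO basis and the charges are IAO charges, at B3LYP-D3(BJ)/def2-SVP on the data set's geometries.

How does the hydrogen H9 stand between its two carbons? The calculation gives a C9-H9 distance of 1.55 Å at the transition state and a C4-H9 distance of 1.22 Å. In terms of change, C9-H9 has made 71% of its change in bond order, and C4-H9 has made 64% of its change in bond order.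

How does the new bond to nitrogen stand? The calculation gives an N2-C5 distance of 1.66 Å, and N2-C5 has made 56% of its change in bond order. For the former double bond it gives a bond order of 1.26 for C4-N2.

How does the second hydrogen, H5, stand? The calculation gives a C5-H5 distance of 1.16 Å and a C9-H5 distance of 2.10 Å. Here C5-H5 has made 13% of its change in bond order, and C9-H5 has made 12% of its change in bond order. On the two bonds of H5, C5-H5 and C9-H5 are about equally far along at the transition state. Set against the other hydrogen, at the transition state, C5-H5 is less advanced than C9-H9, and at the transition state, C4-H9 is further along than C9-H5. Set against the nitrogen bond, N2-C5 is further along than C5-H5 at the transition state.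

How evenly do the bonds change, and where does the saddle point lie between the two sides? The calculation gives a synchronicity of 0.65 at the transition state, and on average the several forming and breaking bonds stand at 43% of their change in bond order at the transition state. By this measure the saddle point is central.

How high is the saddle point, with five bonds changing in one six-membered ring? The calculation gives a barrier in electronic energy at B3LYP-D3/TZVP in the gas phase (above the separate reactants, each as the data set optimised it on its own) that comes to 69.2 kcal/mol.

What does the exchange of bonds come to between the two sides? The calculation gives a -40.6 kcal/mol reaction energy in electronic energy at B3LYP-D3/TZVP in the gas phase (between the molecules of the two sides, each as the data set optimised it on its own).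

For the way back, the calculation gives a 109.7 kcal/mol reverse barrier in electronic energy at B3LYP-D3/TZVP in the gas phase (above the product as the data set optimised it on its own).

Answer: a barrier of 69.2 kcal/mol in electronic energy at B3LYP-D3/TZVP in the gas phase (above the separate reactants, each as the data set optimised it on its own); a reaction energy of -40.6 kcal/mol in electronic energy at B3LYP-D3/TZVP in the gas phase (between the molecules of the two sides, each as the data set optimised it on its own).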